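A hydrogen on carbon and a sulfur on nitrogen flank the triple bond of one molecule, and a methoxymethyl group and an oxazole ring flank the carbonyl carbon of the other: `[CH:1]#[N+:2][S-:7].COC[C:8](c1ncco1)=[O:5]>>COC[C@:8]1(c2ncco2)[S:7][N:2]=[CH:1][O:5]1`.

The step drawn here, read from left to right, is a 1,3-dipolar cycloaddition of a nitrile sulfide to a carbonyl group.

The first molecule is a chain of three heavy atoms, C1, N2 and S7. C1 bears one hydrogen and is joined to N2 by a triple bond. N2 carries a formal positive charge, and S7, its other neighbour, carries a formal negative charge. C1 and S7 are the two ends of the chain, and that hydrogen is its sole substituent. The second molecule is a ketone. Its carbonyl carbon C8 is joined to O5 by a double bond, and its two further neighbours are the methylene carbon of the methoxymethyl group and a carbon of the oxazole ring. That ring carbon lies between the ring oxygen and the ring nitrogen, and the two remaining carbons of the five-membered oxazole ring each bear one hydrogen. The methoxymethyl group places an ether oxygen one carbon away from C8.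

Two bonds form, and each joins one end of the chain to one atom of the carbonyl group. C1-O5 forms between the hydrogen-bearing carbon and the carbonyl oxygen. S7-C8 forms between the negatively charged sulfur and the carbonyl carbon. C1-N2 drops from a triple to a double bond, and O5-C8 drops to a single bond. The oxazole ring and the methoxymethyl group keep all their bonds as drawn.

The product is an uncharged molecule with a new five-membered ring made of O5, C1, N2, S7 and C8. C8 is now a stereocentre bearing sulfur, oxygen, the methoxymethyl group and the oxazole ring, and C1 bears its hydrogen and O5.

In this class two molecules meet at the saddle point; level, geometries and harmonic frequencies: B3LYP-D3(BJ)/def2-SVP; ideal gases, 298.15 K, 1 atm each; barriers count from the separated molecules. A Gibbs free energy of activation adds to the electronic barrier the changes in zero-point energy, thermal enthalpy and, times minus the temperature, entropy. A correction of +12.8 kcal/mol leads from 2.9 kcal/mol in electronic energy to 15.7 kcal/mol in free energy. Two molecules become one unit at the saddle point, so free motion turns into vibration: the entropy term alone comes to +12.2 kcal/mol. Four in five of 42 counted reactions of the class show a correction from +12.3 kcal/mol to +15.1 kcal/mol, median +13.8 kcal/mol; here it lies inside that range. A margin of 1.5 kcal/mol around the electronic barrier plus 13.8 kcal/mol took in at least four in five of these reactions: keep it for a further reaction. Here: 2.9 kcal/mol plus 13.8 kcal/mol makes 16.7 kcal/mol, against 15.7 kcal/mol computed: 1.0 kcal/mol apart, inside the margin.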